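`N[C:8](=O)[O:3][CH2:1][O:2]CO`

I list the bonds before anything else. C8-O2 forms. C8-O3 breaks. C1-O2 breaks. C1-O3 rises to a double bond. That is the whole bookkeeping for `N[C:8](=O)[O:3][CH2:1][O:2]CO>>[O:3]=[CH2:1].N[C:8](=O)[O:2]CO`.

Now I read the reactant, `N[C:8](=O)[O:3][CH2:1][O:2]CO`. The carbonyl carbon C8 carries an amino group and is joined through O3 to the methylene carbon C1. C1 is joined in turn to O2, and O2 goes on to a hydroxymethyl group. C1 is a methylene unit held between two oxygens. If C8 lets go of O3 and takes hold of O2, the unit made of C1 and O3 is cut free on both sides. It leaves as `C=O`. What remains is `NC(=O)OCO`, the same chain without that one unit.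

Which atoms have to meet? C8, O3, C1 and O2. I commit to that: at the saddle point the reacting atoms form a ring of four atoms.

The structures tell me this and nothing about cost. How high is the barrier? How far does the number differ from one level to another? I need a convention before I touch any energy. Here it is: barriers are counted from the minimum at the reactant end of the path; unless something else is named they are given in electronic energy, in the gas phase, at B3LYP-D3(BJ)/def2-SVP. The saddle point and the minima on both sides were optimised at that level, and every other level is a single point on those structures.

I take the geometry's own level to start. The calculation finds a barrier of 62.2 kcal/mol in electronic energy above the minimum at the reactant end of the path at B3LYP-D3(BJ)/def2-SVP in the gas phase. For the two ends of the path it returns a 17.7 kcal/mol reaction energy in electronic energy between the minima at the two ends of the path at B3LYP-D3(BJ)/def2-SVP in the gas phase.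

Next level. The single points yield a barrier of 67.0 kcal/mol in electronic energy above the minimum at the reactant end of the path at M06-2X/def2-TZVP//B3LYP-D3(BJ)/def2-SVP in the gas phase. As a shift, going from B3LYP-D3(BJ)/def2-SVP to M06-2X/def2-TZVP//B3LYP-D3(BJ)/def2-SVP, in electronic energy in the gas phase, raises the barrier, counted from the minimum at the reactant end of the path, by 4.8 kcal/mol. The ends of the path are separated by a 21.6 kcal/mol reaction energy in electronic energy between the minima at the two ends of the path at M06-2X/def2-TZVP//B3LYP-D3(BJ)/def2-SVP in the gas phase.

Third level, same structures. Here I get a barrier of 63.5 kcal/mol in electronic energy above the minimum at the reactant end of the path at ωB97M-V/def2-TZVP//B3LYP-D3(BJ)/def2-SVP in the gas phase. Alongside it stands a 19.6 kcal/mol reaction energy in electronic energy between the minima at the two ends of the path at ωB97M-V/def2-TZVP//B3LYP-D3(BJ)/def2-SVP in the gas phase. Against the geometry's own level, going from B3LYP-D3(BJ)/def2-SVP to ωB97M-V/def2-TZVP//B3LYP-D3(BJ)/def2-SVP, in electronic energy in the gas phase, raises the barrier, counted from the minimum at the reactant end of the path, by 1.3 kcal/mol.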